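Notes to self on the methoxy shift in `[H]/N=C(/NC(=C)C)OC`. The forecaster could see the drawn structures, the bonds that change, the level and the medium. It could see no energy, no length and no charge from the calculation.

What the drawing says: `[H]/N=[C:4](\[O:7]C)[NH:1][C:9](=C)C>>C=[C:9](C)[O:7]C.N=[C:4]=[NH:1]`. O7 carries a methyl group and sits on C4. C4 also holds the imino nitrogen and N1. N1 is joined to C9, the carbon with a methylene group and a methyl group. For the products to come out, C9-O7 forms, N1-C9 breaks and C4-O7 breaks. The molecule splits into `C=[C:9](C)[O:7]C` and `N=[C:4]=[NH:1]`. The reacting atoms C4, N1, C9 and O7 form a ring of four atoms at the transition state.

Now the forecast, kept short. The forecaster reasoned that C4 could let an alkoxide-like oxygen go with ease, since the two nitrogens would support the carbon left over. It thought that C9 would take up the oxygen reluctantly, so that the new bond should need N1-C9 to weaken in the same step. The forecaster pictured a polarised saddle point with the oxygen bridging the two carbons. It reasoned that the small ring and the orbital arrangement of such a shift should make the step costly, and it expected the help from the nitrogens to take away only part of that cost. That was the route to its guessed barrier. On geometry, the forecaster pictured an ion-pair-like arrangement in which both carbon-oxygen distances should be stretched. It expected the breaking distance to be the shorter of the two, since it thought the nitrogen fragment would be further on than the ether fragment. The forecaster judged both changes to be about equally advanced and guessed a reaction energy near zero, so it expected a central transition state.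

On to the calculated geometry. The new bond is the place to start: the optimised saddle point has C9-O7 measuring 1.67 Å at the transition state, against C9-O7 measuring 1.37 Å at the product end of the path. The blind forecast of 2.05 Å for C9-O7 at the transition state is 0.38 Å longer than the calculated value. The bond from the oxygen to the isourea carbon starts as C4-O7 measuring 1.37 Å at the reactant end of the path and is found as C4-O7 measuring 1.55 Å at the transition state. For this distance, the forecast of 1.85 Å for C4-O7 is 0.30 Å longer than the calculated value. The third bond goes from N1-C9 measuring 1.41 Å at the reactant end of the path to N1-C9 measuring 1.95 Å at the transition state. The saddle point carries a single imaginary frequency of 645i cm-1.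

Next question: how high is the climb? Convention for my own later reading: unless something else is named, an energy here is an electronic energy at ωB97M-V/def2-TZVP on geometries from B3LYP-D3(BJ)/def2-SVP in the gas phase, and a barrier is counted from the minimum at the reactant end of the path. Across the three methods, the barrier in electronic energy above the minimum at the reactant end of the path in the gas phase, always with the saddle point and the minima on both sides as optimised at B3LYP-D3(BJ)/def2-SVP, comes to 79.3 kcal/mol at B3LYP-D3(BJ)/def2-SVP, 80.7 kcal/mol at M06-2X/def2-TZVP and 78.7 kcal/mol at ωB97M-V/def2-TZVP. The blind forecast of 40.0 kcal/mol for the barrier in electronic energy above the minimum at the reactant end of the path at ωB97M-V/def2-TZVP//B3LYP-D3(BJ)/def2-SVP in the gas phase lies 38.7 kcal/mol under the calculated value. For the balance of the step, the calculation finds a reaction energy in electronic energy between the minima at the two ends of the path at ωB97M-V/def2-TZVP//B3LYP-D3(BJ)/def2-SVP in the gas phase that comes to 12.7 kcal/mol. At this level, the step is more uphill than the forecaster's guess of a reaction energy near zero.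

Then how far the bonds have come at the top. A word on definitions: charges are IAO charges and bond orders are Wiberg bond orders in the IAO basis, at B3LYP-D3(BJ)/def2-SVP. Bond by bond, C9-O7 has covered 56% of the way to its product bond order at the transition state, and N1-C9 has covered 62% of the way to its product bond order. For the remaining one, C4-O7 has covered 32% of the way to its product bond order. By this measure, the carbon-oxygen changes are less evenly advanced than the forecaster guessed, with C9-O7 ahead of C4-O7. As a mean, the three forming and breaking bonds have made 50% of their change in bond order on average. Where the saddle point sits on the path: the blind forecast that the transition state would be central holds: the saddle point is central.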